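I start from the drawing: `CCC(=O)[C:7]1=[C:1](C(=O)OC)[C@@H:4]2CC[C@H:6]1[C:3]2=[O:5]>>CCC(=O)[C:7]1=[CH:6]CC[CH:4]=[C:1]1C(=O)OC.[C-:3]#[O+:5]`. I read the reactant atom by atom. C3 is a ketone carbon, double-bonded to O5, and it forms a one-carbon bridge between C4 and C6. A chain of two methylene groups also links C4 and C6. C4 is joined to C1, and C1 carries the methyl ester group. C6 is joined to C7, and C7 carries the propanoyl group. C1 and C7 share a double bond, so both groups sit on that alkene.

The step drawn here, read from left to right, is a cheletropic loss of carbon monoxide from a cyclic ketone to a diene.

Now I commit to the bookkeeping. Two bonds break: C4-C3 breaks, and C6-C3 breaks. C3 leaves with O5 as carbon monoxide, `[C-]#[O+]`. The other product is `CCC(=O)[C:7]1=[CH:6]CC[CH:4]=[C:1]1C(=O)OC`, a six-membered ring with both groups still on it. C4-C1 rises to a double bond. C7-C6 rises to a double bond. C1-C7 drops to a single bond, and C3-O5 rises to a triple bond.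

What is open? How long are the two breaking bonds at the saddle point? I begin with the reactant, which has C4-C3 measuring 1.54 Å at the reactant end of the path and C6-C3 measuring 1.55 Å. The optimised saddle point has C4-C3 at 2.05 Å and C6-C3 at 2.17 Å at the transition state.

Lengths alone leave me short of a progress measure, and I need a definition. Here, by bond order is meant the Wiberg bond order in the IAO basis, by charge the IAO charge, at B3LYP-D3(BJ)/def2-SVP. How far has each breaking bond come? C4-C3 has made 53% of its change in bond order at the transition state, and C6-C3 has made 62% of its change in bond order. The pair has a synchronicity of 0.92 at the transition state.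

Next, the ring bonds. I find a C4-C1 bond order of 1.32 at the transition state, a C7-C6 bond order of 1.41 and a C1-C7 bond order of 1.31. The departing carbonyl has a C3-O5 bond order of 2.25.

What happens to the charge on the departing carbon? C3 carries a charge of 0.40 e on C3 at the reactant end of the path and a charge of 0.20 e on C3 at the transition state.

Where between reactant and product does this point lie? This is a central transition state. Is there an intermediate on the way? The path runs in one stage.

Now I turn to the energy. Here, the level is ωB97M-V/def2-TZVP//B3LYP-D3(BJ)/def2-SVP in the gas phase, the energies are given in free energy (low modes after Grimme, 1 atm) and a barrier is counted from the reactant at its lowest located minimum, unless something else is named. How high is the climb? The calculation gives a barrier that comes to 34.5 kcal/mol in free energy (low modes after Grimme, 1 atm) above the reactant at its lowest located minimum at ωB97M-V/def2-TZVP//B3LYP-D3(BJ)/def2-SVP in the gas phase.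

Where does the step end? It ends with a reaction energy of -7.7 kcal/mol in free energy (low modes after Grimme, 1 atm) between the separate, relaxed molecules of the two sides at ωB97M-V/def2-TZVP//B3LYP-D3(BJ)/def2-SVP in the gas phase.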